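Which groups stand beside the reacting atoms in `C[C:2]1=[CH:5][CH2:9][CH:10]=[C:1](C(=O)C(F)(F)F)[CH2:7]1>>C[c:2]1[cH:5][cH:9][cH:10][c:1](C(=O)C(F)(F)F)[cH:7]1.[H][H]`? C7 carries H7 and lies between C2, which bears the methyl group, and C1, which bears the trifluoroacetyl group. C9 carries H9 and lies between C5 and C10, neither of which bears a substituent. The step drawn here, read from left to right, is a loss of dihydrogen from a cyclohexa-1,4-diene to an arene. The drawing demands this much: the C7-H7 bond and the H9-C9 bond break, and the H9-H7 bond forms.

What could be anticipated from the structures alone? The forecaster reasoned that two carbon-hydrogen bonds must break in one event, mistaking them for strong ones although both are doubly allylic and weak for carbon-hydrogen bonds, and it expected a costly climb. The forecaster judged that the effects of the methyl group and the trifluoroacetyl group should largely cancel. It thought the barrier should stay near that of the unsubstituted ring. The forecaster reasoned that the gain from the new ring would be offset by trading two carbon-hydrogen bonds for one hydrogen-hydrogen bond. It concluded that the step should be close to thermoneutral and slightly downhill, because the acceptor group would gain full conjugation with the ring.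

What has to be fixed before a barrier can be quoted at all? The level is ωB97M-V/def2-TZVP//B3LYP-D3(BJ)/def2-SVP in the gas phase and the energies are given in electronic energy, unless something else is named; a barrier is counted from the reactant at its lowest located minimum. On those terms the calculation finds a barrier of 50.6 kcal/mol in electronic energy above the reactant at its lowest located minimum at ωB97M-V/def2-TZVP//B3LYP-D3(BJ)/def2-SVP in the gas phase. The blind forecast of 45.0 kcal/mol for the barrier in electronic energy above the reactant at its lowest located minimum at ωB97M-V/def2-TZVP//B3LYP-D3(BJ)/def2-SVP in the gas phase lies 5.6 kcal/mol under the calculated value.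

Is that starting point the one to count from? The minimum at the reactant end of the path offers a starting point of its own, with a barrier of 50.5 kcal/mol in electronic energy above the minimum at the reactant end of the path at ωB97M-V/def2-TZVP//B3LYP-D3(BJ)/def2-SVP in the gas phase.

What do other levels say on the same geometries? The barrier in electronic energy above the reactant at its lowest located minimum in the gas phase, always with the saddle point and the minima on both sides as optimised at B3LYP-D3(BJ)/def2-SVP, comes to 46.5 kcal/mol at B3LYP-D3(BJ)/def2-SVP, 51.6 kcal/mol at B3LYP/6-31G(d), 46.8 kcal/mol at PBE0-D3(BJ)/def2-SVP, 51.9 kcal/mol at ωB97X-D/def2-TZVP and 50.6 kcal/mol at ωB97M-V/def2-TZVP. Take the shifts one by one. Set against B3LYP-D3(BJ)/def2-SVP, B3LYP/6-31G(d)//B3LYP-D3(BJ)/def2-SVP raises the barrier, counted from the reactant at its lowest located minimum, by 5.1 kcal/mol, both in electronic energy in the gas phase. Next, set against B3LYP-D3(BJ)/def2-SVP, PBE0-D3(BJ)/def2-SVP//B3LYP-D3(BJ)/def2-SVP moves the barrier, counted from the reactant at its lowest located minimum, by 0.3 kcal/mol, which counts as about the same, both in electronic energy in the gas phase. The remaining comparison reads the same way: set against B3LYP-D3(BJ)/def2-SVP, ωB97X-D/def2-TZVP//B3LYP-D3(BJ)/def2-SVP raises the barrier, counted from the reactant at its lowest located minimum, by 5.4 kcal/mol, both in electronic energy in the gas phase.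

And what do continuum surroundings do to the count? Going from the gas phase to a conductor-like polarizable continuum model of acetonitrile at B3LYP-D3(BJ)/def2-SVP, in electronic energy, moves the barrier, counted from the reactant at its lowest located minimum, by 0.0 kcal/mol, which counts as about the same, and going from the gas phase to the SMD (solvation model based on density) continuum model of acetonitrile at B3LYP-D3(BJ)/def2-SVP, in electronic energy, moves the barrier, counted from the reactant at its lowest located minimum, by 0.3 kcal/mol, which counts as about the same. For the other medium, going from the gas phase to a conductor-like polarizable continuum model of toluene at B3LYP-D3(BJ)/def2-SVP, in electronic energy, moves the barrier, counted from the reactant at its lowest located minimum, by 0.0 kcal/mol, which counts as about the same, and going from the gas phase to the SMD (solvation model based on density) continuum model of toluene at B3LYP-D3(BJ)/def2-SVP, in electronic energy, moves the barrier, counted from the reactant at its lowest located minimum, by 0.3 kcal/mol, which counts as about the same.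

Where does the step lead? The geometry's own level has a reaction energy in electronic energy between the minima at the two ends of the path at B3LYP-D3(BJ)/def2-SVP in the gas phase that comes to 0.3 kcal/mol. The reference level reports a reaction energy in electronic energy between the minima at the two ends of the path at ωB97M-V/def2-TZVP//B3LYP-D3(BJ)/def2-SVP in the gas phase that comes to 3.2 kcal/mol. Beside it stands a reaction energy in electronic energy between the separate, relaxed molecules of the two sides at ωB97M-V/def2-TZVP//B3LYP-D3(BJ)/def2-SVP in the gas phase that comes to 4.4 kcal/mol. On the energy of the whole step, the blind forecast of -3.0 kcal/mol for the reaction energy in electronic energy between the separate, relaxed molecules of the two sides at ωB97M-V/def2-TZVP//B3LYP-D3(BJ)/def2-SVP in the gas phase lies 7.4 kcal/mol under the calculated value.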